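I start with `O[c:3]1[nH][cH:1][cH:7][cH:8]1` and read what sits where. It is a five-membered ring with one nitrogen. C3 carries the hydroxyl group and is bonded to the ring nitrogen. C1 carries a hydrogen and is bonded to the same nitrogen on its other side. C7 and C8 each carry a hydrogen and close the carbon side of the ring, C7 next to C1 and C8 next to C3.

Now the product, `O[C@@:3]12N[C@@H:1]1[CH:7]=[CH:8]2`. C3 and C1 are joined directly. The bond C3-C1 forms across the ring. The nitrogen already bridges these two carbons, so a three-membered ring appears in the product, fused to a four-membered carbon ring along that new bond. C3-C8 drops to a single bond. C8-C7 rises to a double bond. C7-C1 drops to a single bond. Nothing leaves and nothing is added. At the saddle point the reacting atoms C1 and C3 form a ring of three atoms with the bridging nitrogen.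

I need an energy convention before I go on. Here what follows is electronic energy at B3LYP-D3(BJ)/def2-SVP in the gas phase wherever nothing else is named, with each barrier counted from the minimum at the reactant end of the path. The saddle point and both minima were optimised at that level, and every other level is a single point on those geometries.

What do I want to know? How far does the barrier move when the level changes? In which direction does it move? How high is it at each level?

I take the shifts in turn, beginning with the nearest relative of the geometry's own level. The calculation gives this much: set against B3LYP-D3(BJ)/def2-SVP, B3LYP/def2-SVP//B3LYP-D3(BJ)/def2-SVP moves the barrier, counted from the minimum at the reactant end of the path, by 0.3 kcal/mol, which counts as about the same, both in electronic energy in the gas phase. Next level. In the calculation, set against B3LYP-D3(BJ)/def2-SVP, M06-2X/def2-TZVP//B3LYP-D3(BJ)/def2-SVP lowers the barrier, counted from the minimum at the reactant end of the path, by 2.2 kcal/mol, both in electronic energy in the gas phase. One level remains. There, set against B3LYP-D3(BJ)/def2-SVP, ωB97M-V/def2-TZVP//B3LYP-D3(BJ)/def2-SVP lowers the barrier, counted from the minimum at the reactant end of the path, by 3.3 kcal/mol, both in electronic energy in the gas phase.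

Now the barriers themselves, in the same order. The calculation says that with the saddle point and the minima on both sides kept as optimised at B3LYP-D3(BJ)/def2-SVP, the barrier in electronic energy above the minimum at the reactant end of the path in the gas phase comes to 99.9 kcal/mol at B3LYP-D3(BJ)/def2-SVP, 99.6 kcal/mol at B3LYP/def2-SVP, 97.7 kcal/mol at M06-2X/def2-TZVP and 96.6 kcal/mol at ωB97M-V/def2-TZVP.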